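What sits on the reacting atoms in `CC[N+:3](=[CH2:9])[O-:7].CS(=O)(=O)/[N:6]=[CH:1]/C>>CC[N:3]1[CH2:9][C@@H:1](C)[N:6](S(C)(=O)=O)[O:7]1`? In the nitrone, N3 bears an ethyl group and is doubly bonded to C9, a methylene end, and O7 is singly bonded to N3. N3 has a formal positive charge and O7 a formal negative charge. In the imine, N6 bears the methylsulfonyl group, and C1, doubly bonded to N6, bears a methyl group and one hydrogen.

The step drawn here, read from left to right, is a 1,3-dipolar cycloaddition of a nitrone to an imine. This way round is one of two ways in which these two partners could add; calculation alone does not settle which way such partners take in an experiment.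

Which bonds are new on the product side? Two bonds form. C9-C1 joins the methylene end of the nitrone to the imine carbon, and O7-N6 joins the nitrone oxygen to the imine nitrogen.

What becomes of the two double bonds? C9-N3 drops to a single bond. C1-N6 drops to a single bond. The formal charges on N3 and O7 are gone.

What does the product look like? The product `CC[N:3]1[CH2:9][C@@H:1](C)[N:6](S(C)(=O)=O)[O:7]1` holds a ring of five atoms, running N3, C9, C1, N6, O7 and back to N3. C1 has four different neighbours, namely the methyl group, a hydrogen, C9 and N6, and it is drawn with a defined configuration. N6 has three single bonds, to C1, to O7 and to the sulfur of the methylsulfonyl group.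

One set of geometries, optimised at B3LYP-D3(BJ)/def2-SVP, serves both levels; each reaction energy is taken between the separate, relaxed molecules of the two sides; electronic energies in the gas phase are used throughout.

This step's reaction energy reads -0.3 kcal/mol at B3LYP-D3(BJ)/def2-SVP and 9.0 kcal/mol at B3LYP-D3(BJ)/def2-TZVP, a shift of +9.3 kcal/mol; the reaction energy's sign turns between the two levels.

Within the class, over 73 counted steps, the shift has a median of +7.7 kcal/mol, eight of ten from +6.9 kcal/mol to +9.6 kcal/mol; not among those counted, this step lies inside that span.

For a further step of this class, its reaction energy at B3LYP-D3(BJ)/def2-SVP plus 7.7 kcal/mol stands for the one at B3LYP-D3(BJ)/def2-TZVP, allowing 1.9 kcal/mol (how far the span above reaches from its median); the margin is on the shift between the two levels alone, not on how accurate either level is.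

This step by the rule: -0.3 kcal/mol plus 7.7 kcal/mol comes to 7.4 kcal/mol, where B3LYP-D3(BJ)/def2-TZVP gives 9.0 kcal/mol, 1.6 kcal/mol away, inside the margin.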